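`CC[C:2](C(=O)OC)=[N+:3]=[N-:6].c1cc([C:9]#[CH:5])ccn1>>CC[C@@:2]1(C(=O)OC)[N:3]=[N:6][C:9](c2ccncc2)=[CH:5]1`

`CC[C:2](C(=O)OC)=[N+:3]=[N-:6].N#CC[C:9]#[CH:5]>>CC[C@:2]1(C(=O)OC)[N:3]=[N:6][C:9](CC#N)=[CH:5]1`

The pair shown is made of two reactions of a single class: from left to right as drawn, a 1,3-dipolar cycloaddition of a diazo compound to an alkyne each time.

Both reactions share one left-hand molecule, the same diazo ester. In it C2 carries an ethyl group and a methyl ester group and is doubly bonded to N3, which is doubly bonded in turn to N6; N3 bears a formal positive charge and N6 a formal negative one. Beside it stands a terminal alkyne, with C9 triply bonded to C5 and a hydrogen on C5. The right-hand side of each reaction is a single molecule without formal charges, a five-membered ring of C2, N3, N6, C9 and C5. Two bonds form, C2-C5 and N6-C9, and these are the bonds that the left-hand side lacks. C2-N3 drops to a single bond, C5-C9 is double where it was triple, and no bond between labelled atoms is lost. The one change of group lies on C9, an atom whose bonds change. In the 4-pyridyl member a pyridine ring is joined to C9 through the ring carbon opposite its nitrogen; in the cyanomethyl member a methylene carbon is joined to C9 and carries the cyano group, which stands one atom off from C9. On the right-hand side the group keeps its place on C9, now a ring atom bonded to N6 and to C5.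

For both members the reaction energy is taken between the separate, relaxed molecules of the two sides, right-hand side less left-hand side; two reaction energies within 1.0 kcal/mol of each other are too close to call; otherwise the more negative one is named as the lower; the reaction energies compared come from the single level B3LYP-D3(BJ)/def2-SVP, for the gas phase; structures are not part of the comparison: reactants and products are those of B3LYP-D3(BJ)/def2-SVP, and so are the harmonic frequencies; the zero-point-corrected energy of a molecule is its electronic energy together with what its harmonic vibrations hold at absolute zero.

The 4-pyridyl member's reaction energy in electronic energy amounts to -46.9 kcal/mol, the cyanomethyl member's to -49.1 kcal/mol: the cyanomethyl member is lower in reaction energy by 2.2 kcal/mol.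

The 4-pyridyl member has a reaction energy of -42.9 kcal/mol in the zero-point-corrected energy, the cyanomethyl member one of -45.1 kcal/mol: the cyanomethyl member is lower in reaction energy by 2.2 kcal/mol.

The cyanomethyl member's reaction energy less the 4-pyridyl member's equals the energy of an exchange on paper, in which the cyanomethyl member's reaction runs forwards and the 4-pyridyl member's backwards.

As the kind of energy changes, the 4-pyridyl member's reaction energy shifts by +4.0 kcal/mol, the cyanomethyl member's by +4.0 kcal/mol; the difference is -2.2 kcal/mol both times: unchanged to the tenth.

For this class the count runs over 329 pairs, which draw on 315 reactions: a reaction energy shifts by 4.7 kcal/mol in the median, a difference by 0.2 kcal/mol (sizes only); eight in ten differences change by 0.5 kcal/mol at most; 261 pairs can be ranked in electronic energy, and in the zero-point-corrected energy the ranking is unchanged in 257, reversed in none and lost, as too close, in 4; this pair was itself counted.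

Looking ahead to the next pair of this class, estimate the difference in the zero-point-corrected energy by the one in electronic energy; eight times out of ten the two lie within 0.5 kcal/mol; the ranking is kept in 257 of 261 ranked pairs; single reaction energies are shifted at least twice as much, 4.7 kcal/mol against 0.2 kcal/mol in the median; what is measured is the change of the kind of energy, not the error of the harmonic treatment.

The rule holds exactly here: the difference is the same to the tenth at both settings; in electronic energy as in the zero-point-corrected energy, the lower reaction energy belongs to the cyanomethyl member.

How often such an estimate holds was counted on some computed cases of the class; for further cases it may hold less often.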